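Which bonds change in `CC(C)/[CH:9]=[S+:3]/[O-:4].C/[CH:1]=[CH:8]\c1ccoc1>>CC(C)[C@H:9]1[S:3][O:4][C@@H:8](c2ccoc2)[C@H:1]1C`, and what barrier does the step carry?

C9-C1 and O4-C8 have to be made, and these two are the only bonds that form. C9-S3 drops to a single bond, and C1-C8 drops to a single bond. No bond breaks as drawn, so both partners stay whole and are joined in one ring.

One partner holds a three-atom unit. C9 carries an isopropyl group and one hydrogen and is double-bonded to S3, S3 bears a formal positive charge, and O4, singly bonded to S3, bears a formal negative charge. C9 and O4 are the two ends of this unit, and each of them takes a new neighbour. The other partner is an alkene: C1 carries a methyl group, C8 carries a furan ring, each keeps one hydrogen, and the two substituents are drawn cis.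

The ends pair up in one definite way: C9 bonds to C1, and O4 bonds to C8. The methyl-bearing carbon therefore ends up beside the isopropyl-bearing carbon, and the furan-bearing carbon ends up on oxygen. The drawn product is a five-membered ring that runs C9, S3, O4, C8, C1 and back to C9. S3 now has two single bonds, to C9 and to O4, and the formal charges are gone. The ring carbons C9, C1 and C8 are stereocentres as drawn, and they hold the isopropyl group, the methyl group and the furan ring respectively.

Both new bonds belong to the same step, and its transition state is endo, with the reacting atoms in a ring of five atoms. What remains is the height of that saddle point.

Each number in a solvent rests on single points at the gas-phase geometries, in electronic energy at B3LYP-D3(BJ)/def2-SVP, and is set against the gas phase; the barrier is counted from the complex of the two partners; up to 0.5 kcal/mol counts as about the same. For the endo saddle point the calculation finds a barrier of 18.1 kcal/mol in the gas phase. Acetonitrile lowers the barrier by 0.8 kcal/mol in the conductor-like model and lowers it by 0.7 kcal/mol in SMD. The furan ring on C8 is drawn unchanged on both sides of the arrow. Toluene lowers the barrier by 0.4 kcal/mol in the conductor-like model and lowers it by 0.1 kcal/mol in SMD: both count as about the same as in the gas phase. The isopropyl group on C9 is likewise drawn unchanged. Between the two solvents in the conductor-like model the barrier differs by 0.4 kcal/mol, which counts as about the same. The charges are IAO charges. The labelled atoms are C9, S3 and O4 of the three-atom unit and C1 and C8 of the alkene; at them C9-C1 and O4-C8 form, and C9-S3 and C1-C8 drop to a single bond. Signs aside, the labelled atoms bear 0.48 e less charge at the transition state than at the reactant end of the path. In every 100 steps computed alike whose labelled atoms bear over 0.10 e less charge, signs aside, at the transition state, acetonitrile in the conductor-like model lowers the barrier in 31, raises it in 34 and leaves it about the same in 35: this step belongs to the 31 with the lower barrier; in SMD acetonitrile lowers this step's barrier. The def2-SVP basis is too small for the bonds of oxidised sulfur. On the same geometries the more reliable ωB97M-V/def2-TZVP gives this step a gas-phase barrier of 26.0 kcal/mol.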